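The question: which bonds change in the step `O=[N+]([O-])/[CH:4]=[CH:9]\[CH:3]=[CH:5]/[CH:7]=[C:2]=O>>O=[N+]([O-])[C@@H:4]1[C:2](=O)[CH:7]=[CH:5][CH:3]=[CH:9]1`, and how high is its barrier?

As drawn, the two atoms that must join are the ends of an open chain of six carbons. C2 is the central carbon of the ketene group, with a double bond to its oxygen and a double bond to C7. C4 stands at the other end of the chain and bears the nitro group, attached through nitrogen, along with one hydrogen. C7, next to C2, and C9, next to C4, each bear one hydrogen, as do C5 and C3 in the middle of the chain. The nitro group is the only substituent on the chain; its nitrogen carries a formal plus charge and one of its oxygens a formal minus charge, on both sides of the arrow.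

As drawn, from left to right, this step is a six-electron ring closure of a dienylketene to a cyclohexa-2,4-dienone.

The chain reads C2, C7, C5, C3, C9, C4, with double bonds at C2-C7, C5-C3 and C9-C4 and single bonds at C7-C5 and C3-C9. The double bond C5-C3 is drawn cis, with C7 and C9 on the same side of it. One new sigma bond appears: C2-C4 forms. Nothing breaks. The other five bonds of the chain exchange their orders: C2-C7 drops to a single bond, C7-C5 rises to a double bond, C5-C3 drops to a single bond, C3-C9 rises to a double bond, and C9-C4 drops to a single bond. No hydrogen moves, and the carbon-oxygen double bond at C2 and the bonds of the nitro group stay as drawn.

The product has a new six-membered carbon ring, closed by C2-C4. In it C2 is a ketone carbon, and C4 is a saturated ring carbon holding the nitro group, one hydrogen, C2 and C9, which makes it a new stereocentre.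

In this class one molecule passes through the saddle point; level, geometries and harmonic frequencies: B3LYP-D3(BJ)/def2-SVP; an ideal gas, 298.15 K, 1 atm; barriers count from the minimum at the reactant end of the path. From electronic to Gibbs free energy a barrier adds three changes: zero-point energy, thermal enthalpy, and entropy times minus the temperature. This reaction's barrier: 12.7 kcal/mol in electronic energy, 13.3 kcal/mol in free energy; the correction is +0.6 kcal/mol. One molecule keeps its translation and nearly all its rotation: the entropy term alone comes to +1.6 kcal/mol. 53 reactions of the class are counted: their median correction is +1.0 kcal/mol, and four of five run from +0.6 kcal/mol to +1.2 kcal/mol; here it lies at the lower end of that range. A margin of 0.4 kcal/mol around the electronic barrier plus 1.0 kcal/mol took in at least four in five of these reactions: keep it for a further reaction. Here: 13.7 kcal/mol by the sum, 13.3 kcal/mol by the calculation: 0.4 kcal/mol apart, inside the margin.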